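Start with the left side of `O=[C:9]1[CH:6]=[C:2](c2ccccc2F)[C@H:1]1F>>O=[C:9]=[CH:6]/[C:2](c1ccccc1F)=[CH:1]/F`. The four-membered ring carries a carbonyl group at C9. One neighbour of C9 is C1, which bears a fluorine and a hydrogen; the other neighbour is C6, which bears a hydrogen. C2 carries the ortho-fluorophenyl group and is bonded to both C6 and C1.

What has to change to reach the right side? C9-C1 breaks. C2-C1 rises to a double bond, C9-C6 rises to a double bond, and C6-C2 drops to a single bond. On the right, C1 still carries its fluorine and hydrogen, C2 its aryl group and C9 its oxygen, and the ring is gone.

The step drawn here, read from left to right, is an electrocyclic ring opening of a cyclobutenone to a vinylketene.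

The drawing settles which bonds change, and it gives no height for the saddle point. A sceptic asks next where the structures behind any height come from. The saddle point and the minima on both sides were optimised at B3LYP-D3(BJ)/def2-SVP in gas phase, and each further level is a single point on those structures.

Three things are then open. How high does the saddle point lie above the ring? How far does that height depend on the level chosen? And what energy separates the open chain from the ring?

A number needs its terms, and here energies are given in electronic energy at B3LYP-D3(BJ)/def2-SVP in the gas phase, unless something else is named, and a barrier is counted from the reactant at its lowest located minimum.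

What does a change of level do to this barrier? For the first of the three further levels, set against B3LYP-D3(BJ)/def2-SVP, M06-2X/6-311+G(d,p)//B3LYP-D3(BJ)/def2-SVP raises the barrier, counted from the reactant at its lowest located minimum, by 3.7 kcal/mol, both in electronic energy in the gas phase. Keeping that functional and changing the basis set, set against B3LYP-D3(BJ)/def2-SVP, M06-2X/def2-TZVP//B3LYP-D3(BJ)/def2-SVP raises the barrier, counted from the reactant at its lowest located minimum, by 3.5 kcal/mol, both in electronic energy in the gas phase. With the basis set of the first level and a different functional, set against B3LYP-D3(BJ)/def2-SVP, ωB97X-D/6-311+G(d,p)//B3LYP-D3(BJ)/def2-SVP raises the barrier, counted from the reactant at its lowest located minimum, by 5.3 kcal/mol, both in electronic energy in the gas phase.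

Those are differences, and a careful reader still wants the heights themselves. What height does each level assign to this saddle point? For this one step, the barrier in electronic energy above the reactant at its lowest located minimum in the gas phase, always with the saddle point and the minima on both sides as optimised at B3LYP-D3(BJ)/def2-SVP, comes to 23.5 kcal/mol at B3LYP-D3(BJ)/def2-SVP, 27.2 kcal/mol at M06-2X/6-311+G(d,p), 27.0 kcal/mol at M06-2X/def2-TZVP and 28.9 kcal/mol at ωB97X-D/6-311+G(d,p).

The last open question concerns the two ends of the step. What lies between the ring and the open chain? The level of the geometries has a 1.7 kcal/mol reaction energy in electronic energy between the separate, relaxed molecules of the two sides at B3LYP-D3(BJ)/def2-SVP in the gas phase. The first of the further levels brings a 2.3 kcal/mol reaction energy in electronic energy between the separate, relaxed molecules of the two sides at M06-2X/6-311+G(d,p)//B3LYP-D3(BJ)/def2-SVP in the gas phase. Its partner with the other basis set brings a 1.6 kcal/mol reaction energy in electronic energy between the separate, relaxed molecules of the two sides at M06-2X/def2-TZVP//B3LYP-D3(BJ)/def2-SVP in the gas phase. The different functional closes the series with a 5.4 kcal/mol reaction energy in electronic energy between the separate, relaxed molecules of the two sides at ωB97X-D/6-311+G(d,p)//B3LYP-D3(BJ)/def2-SVP in the gas phase.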